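How high is the barrier of the step `C[CH:7]=[O:5].N[C:2]1([OH:3])C[CH2:6]1>>C[CH:7]([OH:5])[CH2:6]C[C:2](N)=[O:3]`, and what margin belongs on a further step of its class?

The bonds change in a ring of six reacting atoms at the saddle point: C7, C6, C2, O3, H3 and O5. The steps classed with this one are steps that start from two molecules, taken from a public data set and computed anew; they share one pattern of bonds with it: a carbon-carbon bond forms, a hydrogen-oxygen bond forms, a carbon-carbon bond breaks, a hydrogen-oxygen bond breaks, a carbon-oxygen single bond becomes a double bond and a carbon-oxygen double bond becomes a single bond. The sorting looks at the changing bonds and at which of them share an atom, at nothing beyond in the molecules; the members hold up to 10 non-hydrogen atoms.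

In this step one molecule is acetaldehyde, `C[CH:7]=[O:5]`: C7 bears a methyl group and one hydrogen and is double-bonded to O5. The other molecule, `N[C:2]1([OH:3])C[CH2:6]1`, is a cyclopropane with three ring carbons. One of them, C2, carries an amino group and the hydroxyl group O3-H3. C6 is a ring methylene, and the third ring carbon, an unlabelled methylene, is bonded to both C2 and C6. Between the two molecules, C7-C6 forms, joining the carbonyl carbon to the ring methylene. C6-C2 breaks, which opens the three-membered ring. O3-H3 breaks and O5-H3 forms: H3 leaves the oxygen on C2 for the oxygen on C7. C2-O3 rises to a double bond and C7-O5 drops to a single bond. The product `C[CH:7]([OH:5])[CH2:6]C[C:2](N)=[O:3]` is an open chain: C7 now bears a hydroxyl group, and C2, two methylene carbons along from C7, is the carbon of a primary amide.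

B3LYP-D3(BJ)/def2-SVP for energies, geometries and harmonic frequencies alike, ideal gases at 298.15 K and 1 atm each; in this class two molecules meet at the saddle point, and barriers count from the separated molecules. The Gibbs free energy of activation is the electronic barrier plus the changes in zero-point energy and thermal enthalpy, plus the entropy term, which is minus the temperature times the change in entropy. This step has an electronic barrier of 13.5 kcal/mol; in free energy it stands at 26.3 kcal/mol: a correction of +12.8 kcal/mol. The entropy term alone comes to +13.0 kcal/mol: at the saddle point two molecules move as one unit, and free motion has turned into vibration. 109 steps counted for the class: a median correction of +10.8 kcal/mol, four in five between +9.4 kcal/mol and +12.7 kcal/mol; this step's correction lies over that range. A margin of 1.9 kcal/mol around the electronic barrier plus 10.8 kcal/mol took in at least four in five of these steps: keep it for a further step. Applied here the rule yields 24.3 kcal/mol, the calculation 26.3 kcal/mol; that leaves 2.0 kcal/mol, which is outside the margin. This step's electronic barrier is better taken from ωB97M-V/def2-TZVP, which on the same geometries gives 22.1 kcal/mol.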